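`CC[C@@H:5](C)[c:3]1[n:8][o:9][c:1](=O)[o:7]1>>CC[C@@H:5](C)[N:8]=[C:3]=[O:7].O=[C:1]=[O:9]`

`CCOC(=O)[C@@H:5](C)[c:3]1[n:8][o:9][c:1](=O)[o:7]1>>CCOC(=O)[C@@H:5](C)[N:8]=[C:3]=[O:7].O=[C:1]=[O:9]`

The two reactions drawn here belong to one class: read from left to right, each is a loss of carbon dioxide from a dioxazolone to an isocyanate (the Lossen type).

The ethyl member and the ethoxycarbonyl member start from the same five-membered dioxazolone ring. Around the ring run C3, N8, O9, C1 and O7; C1 also carries an exocyclic carbonyl oxygen, and C3 carries the side chain through C5. In both reactions the C5-C3 bond breaks, the N8-O9 bond breaks and the C1-O7 bond breaks, while the C5-N8 bond forms. The C3-O7 bond rises to a double bond, and the O9-C1 bond rises to a double bond. C5 is a stereocentre in each reactant and in each isocyanate, and it bears a hydrogen and a methyl group in both members. The one group that differs stands on C5 itself, an atom that loses one bond and gains another: an ethyl group in the ethyl member, and an ethoxycarbonyl group, joined through its carbonyl carbon, in the ethoxycarbonyl member. The products are an isocyanate, with the chain N8, C3, O7 and with C5 bonded to N8, and carbon dioxide, made of C1, O9 and the exocyclic oxygen.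

The numbers compared are electronic energies in the gas phase; for either member a barrier is the height above the reactant at its lowest located minimum; no lower barrier is named where the two lie within 1.0 kcal/mol; no structure is optimised anew for either level: the geometries are those of B3LYP-D3(BJ)/def2-SVP. For the ethyl member the barrier at B3LYP/def2-SVP is 37.3 kcal/mol, for the ethoxycarbonyl member it is 38.4 kcal/mol: the ethyl member has the lower one, by 1.1 kcal/mol. At B3LYP-D3(BJ)/def2-SVP one finds a barrier of 36.8 kcal/mol for the ethyl member and of 37.8 kcal/mol for the ethoxycarbonyl member: the two lie 1.0 kcal/mol apart, too close to call. From B3LYP/def2-SVP to B3LYP-D3(BJ)/def2-SVP the ethyl member's barrier moves by -0.5 kcal/mol and the ethoxycarbonyl member's by -0.6 kcal/mol; the ethoxycarbonyl member's barrier less the ethyl member's makes a gap of +1.1 kcal/mol before the change and of +1.0 kcal/mol after, a move of 0.1 kcal/mol. Among 269 counted pairs that 190 reactions of the class form, a single barrier moves by a median of 0.3 kcal/mol, the gap of a pair by a median of 0.1 kcal/mol, signs left aside; eight of ten gaps keep within 0.2 kcal/mol; of the 61 pairs whose gap is called at B3LYP/def2-SVP, the order is kept at B3LYP-D3(BJ)/def2-SVP by 48, turned round by none and too close to call for 13; the count holds this pair too. For a further pair of this class, what the gap is at B3LYP/def2-SVP serves as the estimate at B3LYP-D3(BJ)/def2-SVP, and 0.2 kcal/mol is what eight of ten keep within; the barriers themselves move at least twice as far: 0.3 kcal/mol in the median against 0.1 kcal/mol; these numbers are on the change of level alone, not on how true either level is. This pair's gap moves by 0.1 kcal/mol, within the 0.2 kcal/mol that eight of ten keep; the order of the two is called at B3LYP/def2-SVP and too close to call at B3LYP-D3(BJ)/def2-SVP.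

How often such an estimate holds was counted on some computed cases of the class; for further cases it may hold less often.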